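`COC(=O)[C@@H]1C[C@H:6]2[N:3]=[N:1][C@:2]1(C)[N:8]=[N:7]2`

Both reactants share one bicyclic skeleton in which three bridges join C2 and C6. N1 and N3 form one azo bridge, and N7 and N8 form the other. The third bridge is a chain of two carbons: a methylene on C6 and, on C2, a ring carbon that bears the varied group. C2 also carries a methyl group, and C6 carries a hydrogen. The two members differ in that one group alone: methoxycarbonyl in `COC(=O)[C@@H]1C[C@H]2N=N[C@]1(C)N=N2` and ethylthio in `CCS[C@H]1C[C@H]2N=N[C@]1(C)N=N2`. The reaction is `COC(=O)[C@@H]1C[C@H:6]2[N:3]=[N:1][C@:2]1(C)[N:8]=[N:7]2>>COC(=O)[C@@H]1C[CH:6]=[N:3][N:1]=[C:2]1C.[N:7]#[N:8]`. C2-N8 and N7-C6 break and dinitrogen leaves, while N7-N8 rises to a triple bond, C2-N1 rises to a double bond, C6-N3 rises to a double bond, and N3-N1 drops to a single bond. The carbon that bears the varied group keeps all its bonds and stands next to the reacting atom C2.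

From the structures one would expect the influence of this group to be indirect. The forecaster reasoned that the ethylthio group should feed electron density toward C2 as the C2-N8 bond loosens. The methoxycarbonyl group was expected to pull density away from C2 and make that bond harder to loosen. The forecaster concluded that the ethylthio member would have the lower barrier, and it guessed the gap between the two.

Barriers are counted from the reactant at its lowest located minimum; unless something else is named they are given in electronic energy, in the gas phase, at ωB97M-V/def2-TZVP//B3LYP-D3(BJ)/def2-SVP. On the order of the two members, the blind forecast that the ethylthio member would have the lower barrier does not hold: the barrier in electronic energy above the reactant at its lowest located minimum at ωB97M-V/def2-TZVP//B3LYP-D3(BJ)/def2-SVP in the gas phase for the methoxycarbonyl member, 12.5 kcal/mol, is lower than that for the ethylthio member, 13.6 kcal/mol. The blind forecast of 1.5 kcal/mol for the gap by which the ethylthio member would lie below the other, both barriers taken in electronic energy above the reactant at its lowest located minimum at ωB97M-V/def2-TZVP//B3LYP-D3(BJ)/def2-SVP in the gas phase, came out 2.6 kcal/mol too large. In the calculation, the barrier in electronic energy above the reactant at its lowest located minimum at ωB97M-V/def2-TZVP//B3LYP-D3(BJ)/def2-SVP in the gas phase of the ethylthio member lies 1.1 kcal/mol above that of the methoxycarbonyl member.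

The neighbour of the varied group is C2. The bond to look at is C2-N8, beside its partner N7-C6. In the optimised structures, N7-C6 at the transition state of the methoxycarbonyl member, 1.79 Å, is shorter than C2-N8, 1.83 Å, and N7-C6 at the transition state of the ethylthio member, 1.79 Å, is shorter than C2-N8, 1.83 Å. By bond order is meant the Wiberg bond order in the IAO basis, at B3LYP-D3(BJ)/def2-SVP. For the progress of the two breaking bonds, C2-N8 and N7-C6 are about equally far along at the transition state of the methoxycarbonyl member, and C2-N8 and N7-C6 are about equally far along at the transition state of the ethylthio member. Along the path, the transition state is central in both members. Side by side, the two members are about the same in the C2-N8 distance, the N7-C6 distance, the mean share of their change in bond order that the two breaking bonds have made and the synchronicity, all at the transition state. The step ends at the ring product and dinitrogen, where the reaction energy in electronic energy between the separate, relaxed molecules of the two sides at ωB97M-V/def2-TZVP//B3LYP-D3(BJ)/def2-SVP in the gas phase for the methoxycarbonyl member, -36.8 kcal/mol, and that for the ethylthio member, -37.0 kcal/mol, are about the same. The level of the geometries supplies a second pair of barriers: the barrier in electronic energy above the reactant at its lowest located minimum at B3LYP-D3(BJ)/def2-SVP in the gas phase for the methoxycarbonyl member, 9.3 kcal/mol, is lower than that for the ethylthio member, 10.9 kcal/mol.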